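Start at the reactant end of the path, with every bond still as drawn: `c1ccc([C:1](=[O:2])[N-:9][N+:5]#[C:7]c2ccncc2)cc1`. The other end of the path is `c1ccc(-[c:1]2[o:2][c:7](-c3ccncc3)[n:5][n:9]2)cc1`. As drawn, from left to right, this step is a ring closure of an N-acyl nitrile imine to a 1,3,4-oxadiazole.

Reading the reactant along its chain: a phenyl ring sits on C1, and C1 is a carbonyl carbon, doubly bonded to O2. C1 is also singly bonded to N9, which carries a formal negative charge. N9 is bonded to N5, which carries a formal positive charge, and N5 is triply bonded to C7. C7 bears the second ring of the molecule, a pyridine, attached through the ring carbon para to the pyridine nitrogen. So the open chain runs O2, C1, N9, N5, C7, and its two ends are the carbonyl oxygen and the carbon that carries the pyridine ring.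

Neighbours, for later use: C1 starts with three, namely O2, N9 and the phenyl ring, and it keeps all of them. C7 starts with two, N5 and the pyridine ring, and takes on O2 as a third. Neither carbon carries a hydrogen.

Now the bonds. One bond forms, C7-O2, and it joins the two ends of the chain. No bond breaks; the other three changes are changes of order. Written with localised bonds, the product has C1-O2 as a single bond, so C1-O2 drops to a single bond. N9-C1 rises to a double bond. C7-N5 drops from triple to double. The two nitrogens stay bonded to each other throughout, and the formal charges are gone in the product as drawn.

The product has three rings: the phenyl ring, the pyridine ring and a new five-membered ring. Going round the new ring from C1: O2, C7, N5, N9, back to C1. O2 now sits between the two carbons, with the phenyl ring on C1 and the pyridine ring on C7. The atoms of those two outer rings carry no labels and take no part in the bond changes listed here.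

How far has C7-O2 come when the path reaches its saddle point?

At B3LYP-D3(BJ)/def2-SVP in the gas phase: electronic energies, counted from the minimum at the reactant end of the path; a bond's progress is the share made of its change in Wiberg bond order between the path's two ends. 6.3 kcal/mol is the barrier, -32.9 kcal/mol the reaction energy. At the saddle point C7-O2 measures 2.31 Å (bond order 0.21). There the forming bond has come 16% of its way; in its class, 44 steps computed alike, the median is 16% and eight of ten lie between 16% and 17%: this step lies at the lower edge of that span, within a point of its end. Of these steps the half with a reaction energy of -31.9 kcal/mol or under has its saddle points at a median of 16%, the other half at 17%: within a point of each other: in this class the two halves do not part; this step is of the more downhill half. Beside two other classes computed alike, from the most downhill on, each with its median reaction energy and the median of how far the bonds have come at its saddle points: this step's class, 44 steps: -31.9 kcal/mol, 16%; a Diels-Alder reaction of an azine with an alkene, 219 steps: -6.8 kcal/mol, 42%; a Chugaev elimination, 61 steps: +3.3 kcal/mol, 45%. On a next step of this step's class allow for one point to either side of the class's median: eight of ten or more of its steps lie within that. On the same geometries the more reliable ωB97M-V/def2-TZVP gives this step a reaction energy of -42.1 kcal/mol. At ωB97M-V/def2-TZVP the median reaction energy for this step's class would be about -41 kcal/mol in place of -31.9 kcal/mol. At ωB97M-V/def2-TZVP the median reaction energy for the Diels-Alder reaction of an azine with an alkene would be about -13 kcal/mol in place of -6.8 kcal/mol.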